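Take the reaction as drawn, and read off for yourself what sits at the reacting atoms: `CC(C)/[C:10](=[C:3](\C)[N-:8][N+:5]#[C:9]C)[CH3:1]>>CC(C)[C:10](/[C:3](C)=[N:8]\[N:5]=[CH:9]\C)=[CH2:1]`. What does C9 carry? It has one methyl group and a triple bond to N5, which bears the plus charge. Next to N5 you find N8, which bears the minus charge and is joined to C3. C3 carries a methyl group and a double bond to C10. And C10? It carries an isopropyl group and C1, a methyl carbon with H1 among its three hydrogens. As drawn, from left to right, this step is a [1,6] shift of hydrogen from a methyl group, cis to the dipole on the far carbon of the vinyl group, to the nitrile carbon of an N-vinyl nitrile imine, giving an azine. This shift is one of two rival steps of this nitrile imine, and this calculation does not show it to beat the other, ring closure to a 4H-pyrazole. Now, which bonds change between these atoms? You can see that H1-C1 breaks and H1-C9 forms. Along the chain, C1-C10 rises to a double bond, C10-C3 drops to a single bond, C3-N8 rises to a double bond, and N5-C9 drops to a double bond. In the product you have a methylene end at C1, the former H1 on C9 beside its methyl group, and no formal charges. Barriers from the reactant at its lowest located minimum, in electronic energy, in the gas phase, on geometries optimised at B3LYP-D3(BJ)/def2-SVP. This step's barrier reads 22.7 kcal/mol at B3LYP-D3(BJ)/def2-SVP and 23.1 kcal/mol at B3LYP-D3(BJ)/def2-TZVP, a move by +0.4 kcal/mol. Computed alike, 99 steps of its class show a median move of +0.5 kcal/mol; the middle eight tenths reach from +0.3 kcal/mol to +1.0 kcal/mol: this step lies inside that span. At +0.5 kcal/mol the class's median move adds little, so the allowance matters most; on a next step computed alike the B3LYP-D3(BJ)/def2-SVP barrier and the class's median together estimate the barrier that B3LYP-D3(BJ)/def2-TZVP would give, allowance 0.5 kcal/mol: it held in eight of ten or more of these steps. Left as they are, this step's two barriers are 0.4 kcal/mol apart; the class's median added gives a sum of 23.2 kcal/mol, 0.1 kcal/mol away: within the allowance. This step is itself among the 99 steps counted.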